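`O=c1o[cH:7][cH:9][cH:1][c:3]1C(F)(F)F.C[C:6]#[C:4]Br>>C[C:6]1=[C:4](Br)[C@@H:7]2OC(=O)[C@@:3]1(C(F)(F)F)[CH:1]=[CH:9]2`

`O=c1o[cH:7][cH:9][cH:1][c:3]1C(F)(F)F.CO[C:4]#[C:6]C>>CO[C:4]1=[C:6](C)[C@:3]2(C(F)(F)F)C(=O)O[C@H:7]1[CH:9]=[CH:1]2`

The pair shown is made of two reactions of a single class: each time, from left to right as drawn, a Diels-Alder reaction of a 2-pyrone with an alkyne.

Same in the bromo member and the methoxy member: the left-hand side holds the trifluoromethyl pyrone and an alkyne with a methyl group on C6. The pyrone ring runs C3, C1, C9, C7, then the ring oxygen and the carbonyl carbon, with the trifluoromethyl group on C3. The right-hand side of each reaction is one bridged bicyclic molecule.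

Bond changes, the same for both. New on the right are C3-C6 and C7-C4, two bonds that the left-hand side lacks. They close a ring through C3, C6, C4, C7, C9 and C1, and the ester group spans C3 and C7. No bond is gone outright. C3-C1 drops to a single bond, C9-C7 drops to a single bond, C1-C9 rises to a double bond, and C6-C4 goes from triple to double.

The one group that changes sits on C4: a bromine atom in the bromo member, a methoxy group bound through its oxygen in the methoxy member. On the left-hand side it stands on the alkyne carbon C4, one end of the triple bond to C6. On the right-hand side it stands on C4 as an alkene carbon, doubly bonded to C6 and singly bonded to C7. Either way it stands on an atom whose bonds change.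

One definition serves both members: right-hand side less left-hand side, taken between the separate, relaxed molecules of the two sides; lower means more negative or less positive, and a lower member is named only where the two differ by more than 1.0 kcal/mol; at neither level is a structure relaxed again: reactants and products stand as optimised at B3LYP-D3(BJ)/def2-SVP; the four reaction energies are electronic energies, computed for the gas phase.

At B3LYP-D3(BJ)/def2-SVP the reaction energy of the bromo member is -41.3 kcal/mol and that of the methoxy member -42.4 kcal/mol; the methoxy member's reaction energy is the lower of the two, by 1.1 kcal/mol.

At ωB97M-V/def2-TZVP the bromo member shows a reaction energy of -43.6 kcal/mol, the methoxy member one of -45.4 kcal/mol; the two differ by 1.8 kcal/mol, with the methoxy member the lower.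

Run the methoxy member's reaction forwards and the bromo member's backwards, on paper: the energy of that exchange is the methoxy member's reaction energy less the bromo member's.

Putting ωB97M-V/def2-TZVP in place of B3LYP-D3(BJ)/def2-SVP shifts the bromo member's reaction energy by -2.3 kcal/mol and the methoxy member's by -3.0 kcal/mol; the difference was -1.1 kcal/mol and becomes -1.8 kcal/mol: a change of 0.7 kcal/mol.

Within the class (550 counted pairs from 320 reactions), 0.4 kcal/mol is the median size of a difference's change, 2.0 kcal/mol that of a reaction energy's shift; in eight pairs out of ten the change is 0.9 kcal/mol or less; a lower member is named at B3LYP-D3(BJ)/def2-SVP in 430 pairs; at ωB97M-V/def2-TZVP that member stays lower in 405, gives way in none, and the call is too close in 25; this pair is one of the pairs counted for the class.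

In the case of one more pair from this class, the difference at B3LYP-D3(BJ)/def2-SVP serves as the estimate at ωB97M-V/def2-TZVP, to within 0.9 kcal/mol eight times out of ten; the ranking is kept in 405 of 430 ranked pairs; a difference changes by 0.4 kcal/mol in the median, a reaction energy on its own shifts by 2.0 kcal/mol: at least twice as much; the 0.9 kcal/mol reflects how the differences scatter, not how accurate either level is.

The rule, applied to this pair, misses by 0.7 kcal/mol, within the 0.9 kcal/mol allowed; and the methoxy member keeps the lower reaction energy from B3LYP-D3(BJ)/def2-SVP to ωB97M-V/def2-TZVP.

How often such an estimate holds was counted on some computed cases of the class; for further cases it may hold less often.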